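Notes to self on the methane plus acyl isocyanate step. What the forecaster could see: the two drawn reactants, the drawn product, the list of bonds that change, and the level and medium. What it could not see: any energy, length, bond order or charge from the calculation.

The structures, for later. To fix the names, partner A is `[CH4:1]`, which bears C1 and H1, and partner B is `C=NC(=O)[N:7]=[C:9]=O`, which bears N7 and C9. The product is `C=NC(=O)NC(C)=O`. Reading the labelled reaction `[CH4:1].C=NC(=O)[N:7]=[C:9]=O>>C=NC(=O)[NH:7][C:9](=O)[CH3:1]`: C1-C9 forms, N7-H1 forms, and C1-H1 breaks. The reacting atoms C1, H1, N7 and C9 make a ring of four atoms at the transition state.

Now the forecast, in brief. The forecaster reasoned that methane brings no polarisation and no lone pair to help the step along. It reasoned that the hydrogen would have to cross a four-membered ring with poor orbital overlap. The forecaster thought the acyl group next to N7 would make C9 somewhat easier to attack, but it thought nothing would help on the methane side. The barrier was therefore expected to lie where other uncatalysed insertions of methane into unsaturated bonds were thought to lie. For the geometry, the forecaster pictured the new carbon-carbon contact as still away from its final length, and it pictured the carbon-hydrogen bond as clearly stretched. The forecaster judged that an energy-releasing reaction would pull the saddle point one way and the four-centre arrangement the other, so it judged the transition state to be central.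

On to the computed results, geometry to begin with. The optimised saddle point has C1-C9 measuring 1.94 Å at the transition state, against C1-C9 measuring 1.52 Å at the product end of the path. On that distance, the blind forecast of 2.05 Å for C1-C9 at the transition state was 0.11 Å too long, which counts as a hit. The methane bond being given up shows C1-H1 measuring 1.34 Å, starting from C1-H1 measuring 1.10 Å at the reactant end of the path. The blind forecast of 1.42 Å for C1-H1 at the transition state was 0.08 Å too long, which counts as a hit. For completeness, the bond to nitrogen stands as N7-H1 measuring 1.37 Å. The saddle point carries a single imaginary frequency of 1797i cm-1, and of the stretching of the three forming and breaking bonds in the imaginary mode, C1-H1 makes up 59%.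

How far along is each bond? A note on definitions: the bond orders are of Wiberg's kind, in the IAO basis and the charges are IAO charges, at B3LYP-D3(BJ)/def2-SVP. Bond by bond, C1-C9 has made 46% of its change in bond order at the transition state, N7-H1 has made 38% of its change in bond order and C1-H1 has made 62% of its change in bond order. As a single figure, the three forming and breaking bonds have made 49% of their change in bond order on average. Position on the path: the blind forecast that the transition state would be central holds: this is a central transition state.

Charge flow, worth remembering: partner A has given up 0.21 e of charge at the transition state. On the migrating hydrogen the calculation finds a charge of 0.14 e on H1 at the reactant end of the path and then a charge of 0.32 e on H1 at the transition state.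

Energies come at the end. Convention: energies are given in electronic energy at ωB97M-V/def2-TZVP//B3LYP-D3(BJ)/def2-SVP in the gas phase, unless something else is named, and a barrier is counted from the separated molecules. The split into parts is available only at the geometry level, where the 30.5 kcal/mol of electronic energy to distort partner A, the 31.5 kcal/mol of electronic energy to distort partner B and the electronic interaction energy of 4.7 kcal/mol between them add up to the barrier of 66.7 kcal/mol in electronic energy above the separated molecules at B3LYP-D3(BJ)/def2-SVP in the gas phase. The number to carry away for this step is a barrier in electronic energy above the separated molecules at ωB97M-V/def2-TZVP//B3LYP-D3(BJ)/def2-SVP in the gas phase that comes to 68.7 kcal/mol. As for the height of the climb, the blind forecast of 70.0 kcal/mol for the barrier in electronic energy above the separated molecules at ωB97M-V/def2-TZVP//B3LYP-D3(BJ)/def2-SVP in the gas phase was 1.3 kcal/mol too high, which counts as a hit.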